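`[Ni:5]([CH2:1][CH2:4]c1cccc(c1NC(=O)N[C@H](c1ccccc1)C)Cl)([Cl:3])<-[P:6](C)(C(C)(C)C)C(C)(C)C>>[NiH:5]<-1(<-[CH2:1]=[CH:4]1c1cccc(c1NC(N[C@@H](C)c1ccccc1)=O)Cl)(<-[P:6](C(C)(C)C)(C(C)(C)C)C)[Cl:3]`. The walk begins at a phenyl ring, on a carbon that also bears a methyl group and a urea nitrogen. The other urea nitrogen sits on a chlorinated benzene ring, with the chlorine and C4 on the ring carbons either side of that nitrogen. C4 bears H4 and is bonded to C1, and C1 is bonded to Ni5. At the start Ni5 holds di-tert-butylmethylphosphine and chloride. In kind, the step is a beta-hydride elimination at nickel. The drawing omits it, but at the start H4 and C4 are already held by Ni5, an agostic contact. The energies and coordinates are those of a neural network potential named OrbMol v2. Arrows in the drawing mark ligand atoms that lend electrons to the metal, and arrows from neighbouring carbons stand for one side-on hold. This is a single step of the cycle, from a complex treated as formed. As drawn, Ni5-H4 forms, and C4-H4 breaks; C4 joins Ni5 as part of the bound alkene.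

The forecaster saw the drawing, the kind of step, the method and a note on the starting form, but no number. The forecaster read the start as a neutral nickel alkyl whose open site was already filled by the agostic contact from the benzylic C4-H4 bond, so much of the approach seemed paid for, leaving only a stretch of that bond and a slide of H4 onto Ni5 as C1 and C4 tilted towards the metal. It judged this motion easy on compact nickel orbitals, with the large phosphine leaving no rival ligand in the open site and the chloride keeping the metal fairly electrophilic. It reasoned that the breaking bond was benzylic and relatively weak, and that the emerging alkene could conjugate with the ring, although the urea nitrogen twisted that ring and limited the gain. Against the step it also counted the stabilisation of the agostic minimum, perhaps helped by urea contacts to chloride and lost at the saddle, along with some reorganisation of the ligands. It therefore settled on a small barrier and, with H4 already near Ni5 at the start, on a saddle fairly late in metal-hydrogen terms.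

The calculation then followed these atoms along the path. All three points were computed with paired spins, as a singlet. C4-H4 is 1.22 Å in the reactant form, and Ni5-C4 is 2.11 Å in the reactant form. Ni5-H4 goes from 1.62 Å in the reactant form to 1.44 Å in the transition state and to 1.43 Å in the product form. The guess for Ni5-H4 in the transition state, 1.49 Å, proved 0.05 Å too long. The saddle-point length of C4-H4 is left out, as the method fixes it less well. In the reactant form Ni5-C1 is 1.88 Å, at the transition state 2.00 Å, and C1-C4 passes from 1.47 Å through 1.40 Å at the saddle to 1.36 Å. In the reactant form Ni5-P6 is 2.28 Å, at the saddle point 2.21 Å, in the product form 2.15 Å, and Ni5-Cl3 is 2.18 Å in the reactant form, 2.23 Å at the saddle and 2.25 Å in the product form. On Ni5, C1 lies opposite P6 at the start and the former H4 opposite Cl3 at the end; rearranged forms were not examined.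

OrbMol v2 approximates ωB97M-V/def2-TZVPD, and a small network taught at that level on like steps corrected its electronic energies. Zero-point energy is not part of the electronic energies, and a hydrogen moves in this step. The scale is gas-phase electronic energy, from the starting form. The step has a 2.2 kcal/mol barrier. The barrier belongs to one starting conformer. Counted from the start, the final form is 1.0 kcal/mol higher. On the barrier the forecaster said 7.0 kcal/mol, which is 4.8 kcal/mol too high. In one direction, forward or back, the barrier is near the error of the method, and counting zero-point energy, less than one kcal/mol is left of the reverse barrier.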